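Here is my step, `CC[N:4]=[N+:1]=[N-:7].COB(OC)[C:8]#[CH:2]>>CC[n:4]1[n:1][n:7][cH:2][c:8]1B(OC)OC`: which bonds change, and how high is its barrier?

Two bonds have to be made, N4-C8 and N7-C2, and no bond is lost outright. Two other bonds keep their atoms and lose order: N1-N7, drawn double in the azide, and C8-C2, drawn triple in the alkyne.

Take the azide atom by atom. N4 carries the ethyl group and is joined by a double bond to N1. N1 is the central nitrogen, with a formal positive charge, and N7 is the terminal nitrogen, with a formal negative charge. The chain of three nitrogens therefore has two ends, and each end takes one new bond.

Now the alkyne. C8 carries the boron atom, which holds two methoxy groups, and C2 carries the one hydrogen. The alkyne has two carbon ends as well, and the labels pair them as drawn: N4 with C8, N7 with C2.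

Count round the product: N4, N1, N7, C2, C8, and back to N4. That is a five-membered ring with three nitrogens in a row and two carbons. The ethyl group stays on N4, the boron group stays on C8 and the hydrogen stays on C2, so the two substituents end on neighbouring ring atoms. The ethyl chain and the methoxy groups stand outside the ring, and none of their bonds changes.

That settles the structures, and the height of the step comes next.

Each number in a solvent rests on single points at the gas-phase geometries, in electronic energy at B3LYP-D3(BJ)/def2-SVP, and is set against the gas phase; the barrier is counted from the complex of the two partners; up to 0.5 kcal/mol counts as about the same.

The calculation finds a barrier of 18.0 kcal/mol in the gas phase for making N4-C8 and N7-C2.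

In acetonitrile the conductor-like model raises the barrier by 0.9 kcal/mol and SMD raises it by 0.4 kcal/mol: the second counts as about the same as in the gas phase.

In toluene the conductor-like model raises the barrier by 0.5 kcal/mol and SMD lowers it by 0.2 kcal/mol: both count as about the same as in the gas phase.

In the conductor-like model the barrier comes out about the same in acetonitrile and in toluene: 0.4 kcal/mol apart.

By charge is meant the IAO charge.

The labelled atoms are, as drawn, N4, N1 and N7 of the azide and C8 and C2 of the alkyne, with N4-C8 and N7-C2 forming and the order of N1-N7 and C8-C2 reduced.

Signs aside, the labelled atoms bear 0.29 e less charge at the transition state than at the reactant end of the path.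

In every 100 steps computed alike whose labelled atoms bear over 0.10 e less charge, signs aside, at the transition state, acetonitrile in the conductor-like model lowers the barrier in 31, raises it in 34 and leaves it about the same in 35: this step belongs to the 34 with the higher barrier; in SMD acetonitrile leaves this step's barrier about the same.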